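In `C(OC(N(C[CH:3]=[CH2:2])c1[c:4]c(C#Cc2cc(c(c(c2)OC)OC)OC)ccc1OC)=O)(C)(C)C>>c1c(OC)c(OC)c(cc1C#Cc1[c:4]2c(N(C(OC(C)(C)C)=O)C[C@@H:3]2[CH2:2])c(cc1)OC)OC`, the radical centre C4 is a ring carbon flanked by the carbon bearing the nitrogen and the carbon bearing the alkynyl group, whose other end carries a trimethoxyphenyl ring. A methoxy group sits on the ring carbon next to the nitrogen-bearing carbon. The nitrogen carries a tert-butoxycarbonyl group and the allyl group, in which C3 is the internal alkene carbon, bonded to the methylene next to nitrogen, and C2 is the terminal one. The drawing demands that C3-C4 forms and that C2-C3 turns into a single bond; in the product C2 carries the unpaired electron. In kind, the step is a five-membered ring closure by an aryl radical onto an allyl group.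

The forecaster reasoned that an aryl radical with considerable s character in its orbital should be very reactive. It reasoned that trading a pi bond for a strong sigma bond should release much energy, and it expected an early transition state with a long forming bond. The forecaster expected the tether to bring the alkene to the radical at low cost, and it thought that lost rotational freedom should add an entropy penalty to the free energy barrier.

Now the geometries. In the reactant the alkene has C2-C3 at 1.32 Å at the reactant end. The optimised transition state has a C3-C4 distance of 2.31 Å at the saddle point and C2-C3 measuring 1.34 Å in the transition structure. The guess of 2.32 Å for C3-C4 is 0.01 Å longer than the calculated value. The product side shows C3-C4 of length 1.52 Å at the path's product end and C2-C3 measuring 1.48 Å at the path's product end.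

Barriers count from the starting minimum, as gas-phase free energy (298 K, 1 atm, low modes after Grimme). Behind geometries and energies stands OrbMol v2 (a neural network potential). How high does the barrier lie? The computation gives a 3.2 kcal/mol barrier. The blind guess of 6.3 kcal/mol for the barrier lies 3.1 kcal/mol over the calculated value. The balance of the step is a -32.6 kcal/mol reaction energy between the two end minima. The path was traced from one starting conformer. The potential was built to copy ωB97M-V in def2-TZVPD.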